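Which bonds have to be made and broken in `COC(=O)[C:7](S(C)(=O)=O)=[N+:8]=[N-:2].c1coc(C[C:6]#[CH:3])n1>>COC(=O)[C@@:7]1(S(C)(=O)=O)[N:8]=[N:2][CH:3]=[C:6]1Cc1ncco1`? The step drawn here, read from left to right, is a 1,3-dipolar cycloaddition of a diazo compound to an alkyne.

Two bonds form: C7-C6 and N2-C3. The list of bonds that break is empty, and every atom of the two reactants stands in the product. Bonds that already exist change as well. C7-N8 drops to a single bond. C6-C3, the triple bond of the alkyne, drops to a double bond. N8-N2 is drawn as a double bond on both sides of the arrow.

What does the diazo partner bring to these changes? In `COC(=O)[C:7](=[N+:8]=[N-:2])S(C)(=O)=O` the three reacting atoms form the chain C7, N8, N2. N8 carries the formal positive charge and N2 the formal negative charge. C7 bears no hydrogen. Its two substituents are a methyl ester group, joined through the carbonyl carbon, and a methylsulfonyl group, joined through sulfur.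

What does the alkyne bring? In `[CH:3]#[C:6]Cc1ncco1` the triple bond stands at the end of the chain. C3 is the terminal carbon and bears a hydrogen. C6 bears a methylene group, and that methylene links the alkyne to an oxazole ring, at the ring carbon between the ring oxygen and the ring nitrogen. None of the atoms of the oxazole ring carries a label, and the ring is drawn alike on both sides of the arrow.

What is new in `COC(=O)[C@@:7]1(S(C)(=O)=O)[N:8]=[N:2][CH:3]=[C:6]1Cc1ncco1`? A five-membered ring of C7, N8, N2, C3 and C6 has closed, and the formal charges are gone. C7 is now a stereocentre, with the ester group, the sulfonyl group, N8 and C6 as its four neighbours. C3 keeps its hydrogen and C6 its methylene group, and these two atoms are the ends of the ring's carbon-carbon double bond.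

Counted from the separated molecules: electronic energies, gas phase, geometries from B3LYP-D3(BJ)/def2-SVP throughout. At B3LYP-D3(BJ)/def2-SVP this step's barrier is 13.9 kcal/mol, at ωB97M-V/def2-TZVP 22.7 kcal/mol: a move by +8.8 kcal/mol. Its class, 226 steps computed alike, has a median of +3.7 kcal/mol for that change, with eight of ten from +2.8 kcal/mol to +6.4 kcal/mol: this step lies over the upper end of that span. Add the class's median to a barrier at B3LYP-D3(BJ)/def2-SVP: in eight of ten or more of these steps the sum lay within 2.7 kcal/mol of the barrier at ωB97M-V/def2-TZVP; on a next step of the class allow for as much. For this step the sum did not come within the allowance: 17.6 kcal/mol, 5.1 kcal/mol from its barrier at ωB97M-V/def2-TZVP.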